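As drawn in `C=[C:1](O)[O:6]/[N:7]=C/N>>C=[C:1](O)/[N+:7](=C\N)[O-:6]`, a methylene end and a hydroxyl group sit on the reacting carbon C1, and its third neighbour is O6, which carries N7 on its other side. In this step, as in every member of its class, a carbon-nitrogen bond forms and a carbon-oxygen bond breaks; the members are steps that start from one molecule, all from two public data sets and recomputed here. For the class it counts which bonds change and which of them share an atom, nothing else in the molecule; no member has more than 10 non-hydrogen atoms. The reactant is an open-chain molecule with no ring and no formal charge, and it has seven non-hydrogen atoms: three carbons, two oxygens and two nitrogens. C1 is an alkene carbon with two oxygens on it, the hydroxyl oxygen and O6. O6 has two neighbours, C1 and N7, and is joined to each by a single bond. Besides O6, N7 has a double bond to a carbon, and that carbon bears a hydrogen and an amino group. Between the two structures, C1-O6 breaks and C1-N7 forms. The two bonds share C1, and the atoms at their other ends are directly bonded to each other, so C1 passes from O6 to the adjacent N7. The product is an isomer of the reactant. New in it is C1-N7: N7 now bears C1, O6 and the double bond to carbon, with a formal positive charge, and O6, bound to N7 alone, bears a formal negative charge. The geometries come from B3LYP-D3(BJ)/def2-SVP; the barriers, electronic energies in the gas phase, count from the minimum at the reactant end of the path. This step's barrier is 63.4 kcal/mol at B3LYP-D3(BJ)/def2-SVP and 62.5 kcal/mol at ωB97M-V/def2-TZVP: it moves by -0.9 kcal/mol. Its class, 120 steps computed alike, has a median of -0.6 kcal/mol for that change, with eight of ten from -2.1 kcal/mol to +3.6 kcal/mol: this step lies inside that span. Here the allowance outweighs the class's median move, -0.6 kcal/mol; for a next step computed alike expect the barrier at ωB97M-V/def2-TZVP within 4.2 kcal/mol of its barrier at B3LYP-D3(BJ)/def2-SVP plus the class's median: eight of ten or more of the counted steps lay inside. With nothing added this step's barriers at B3LYP-D3(BJ)/def2-SVP and at ωB97M-V/def2-TZVP lie 0.9 kcal/mol apart; the class's median added gives a sum of 62.8 kcal/mol, 0.3 kcal/mol away: within the allowance. This step belongs to the 120 steps counted.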